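Bonds made and broken in `[H]/[N:7]=[C:6](/[C:1](O)=[CH:5]\C)[N:4](C)C>>C[CH:5]([C:1](O)=[C:6]=[NH:7])[N:4](C)C`: N4-C5 forms and N4-C6 breaks. The nitrogen N4, with its two methyl groups, moves from C6 to C5, and C1 stands between those two carbons. C1-C5 drops to a single bond and C6-C1 rises to a double bond. C6-N7 is drawn double on both sides. In the product C6 is doubly bonded to both C1 and N7, and C5 carries a hydrogen, a methyl group, C1 and N4. The hydroxyl group stays on C1 as drawn, and the hydrogen stays on N7. Four of the five labelled atoms form a ring at the saddle point, and C6-N7, a bond that changes only in its computed order, lies outside it.

The saddle point and the minima on both sides were optimised at B3LYP-D3(BJ)/def2-SVP. B3LYP/def2-SVP and M06-2X/def2-TZVP enter as single points on those geometries. I take them in that order: the one with the same basis set, then the one that differs in both functional and basis set. What does each of them do to the barrier of this one step? How high is that barrier at each level? And what lies between the two ends of the path?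

Convention for these notes: energies are given in electronic energy at B3LYP-D3(BJ)/def2-SVP in the gas phase, unless something else is named, and a barrier is counted from the minimum at the reactant end of the path.

Shifts come first. Going from B3LYP-D3(BJ)/def2-SVP to B3LYP/def2-SVP//B3LYP-D3(BJ)/def2-SVP, in electronic energy in the gas phase, moves the barrier, counted from the minimum at the reactant end of the path, by 0.6 kcal/mol, which counts as about the same. Then the other single point: going from B3LYP-D3(BJ)/def2-SVP to M06-2X/def2-TZVP//B3LYP-D3(BJ)/def2-SVP, in electronic energy in the gas phase, moves the barrier, counted from the minimum at the reactant end of the path, by 0.3 kcal/mol, which counts as about the same.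

Now the heights themselves, for this one saddle point. With the saddle point and the minima on both sides kept as optimised at B3LYP-D3(BJ)/def2-SVP, the barrier in electronic energy above the minimum at the reactant end of the path in the gas phase comes to 70.8 kcal/mol at B3LYP-D3(BJ)/def2-SVP, 71.4 kcal/mol at B3LYP/def2-SVP and 70.5 kcal/mol at M06-2X/def2-TZVP.

Now the two minima, the reactant with N4 on C6 and the product with N4 on C5. The pair comes with a reaction energy in electronic energy between the minima at the two ends of the path at B3LYP-D3(BJ)/def2-SVP in the gas phase that comes to 33.4 kcal/mol. Next in the order stands a reaction energy in electronic energy between the minima at the two ends of the path at B3LYP/def2-SVP//B3LYP-D3(BJ)/def2-SVP in the gas phase that comes to 33.2 kcal/mol. Closing the list is a reaction energy in electronic energy between the minima at the two ends of the path at M06-2X/def2-TZVP//B3LYP-D3(BJ)/def2-SVP in the gas phase that comes to 30.9 kcal/mol.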